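In `[CH:8](=[O:1])[O:2][CH2:9][OH:5]` the carbon C8 carries the hydrogen H8, a double bond to O1 and a single bond to O2. O2 leads on to the methylene carbon C9, and C9 bears the hydroxyl oxygen O5. The products are three small molecules: `[C-]#[O+]`, `C=O` and `O`. Reading the labels from one side of `[CH:8](=[O:1])[O:2][CH2:9][OH:5]>>[O+:1]#[C-:8].[O:2]=[CH2:9].[OH2:5]` to the other tells which bonds must change. H8 ends up on O5, so O5-H8 forms and C8-H8 breaks. O5 leaves its carbon, so C9-O5 breaks. The link between the two carbon fragments goes as well: C8-O2 breaks. In the drawn structures C9-O2 rises to a double bond and C8-O1 rises to a triple bond.

The atoms H8, C8, O2, C9 and O5 are joined in a chain in the reactant. At the saddle point the reacting atoms form a ring of five atoms, closed by the contact between H8 and O5. One bond forms and three break within this single step.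

How high is the barrier for such a fragmentation, and how does the number move when the level of theory changes? The convention comes before any energy: the level is B3LYP-D3(BJ)/def2-SVP in the gas phase and the energies are given in electronic energy, unless something else is named; a barrier is counted from the minimum at the reactant end of the path. The saddle point and the minima on both sides were optimised at B3LYP-D3(BJ)/def2-SVP, and the other levels are single points on those geometries.

For the climb to the saddle point, the calculation gives a 57.0 kcal/mol barrier in electronic energy above the minimum at the reactant end of the path at B3LYP-D3(BJ)/def2-SVP in the gas phase. The next level in line yields a 60.3 kcal/mol barrier in electronic energy above the minimum at the reactant end of the path at M06-2X/def2-TZVP//B3LYP-D3(BJ)/def2-SVP in the gas phase. The third level yields a 57.5 kcal/mol barrier in electronic energy above the minimum at the reactant end of the path at ωB97M-V/def2-TZVP//B3LYP-D3(BJ)/def2-SVP in the gas phase.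

What does the step cost or return between its two ends? The calculation gives a reaction energy in electronic energy between the minima at the two ends of the path at B3LYP-D3(BJ)/def2-SVP in the gas phase that comes to 24.7 kcal/mol. The second level yields a reaction energy in electronic energy between the minima at the two ends of the path at M06-2X/def2-TZVP//B3LYP-D3(BJ)/def2-SVP in the gas phase that comes to 21.1 kcal/mol. The third yields a reaction energy in electronic energy between the minima at the two ends of the path at ωB97M-V/def2-TZVP//B3LYP-D3(BJ)/def2-SVP in the gas phase that comes to 18.3 kcal/mol.

Now the shifts against the level of the geometries, in the same order. According to the calculation, going from B3LYP-D3(BJ)/def2-SVP to M06-2X/def2-TZVP//B3LYP-D3(BJ)/def2-SVP, in electronic energy in the gas phase, raises the barrier, counted from the minimum at the reactant end of the path, by 3.3 kcal/mol. For the remaining level, going from B3LYP-D3(BJ)/def2-SVP to ωB97M-V/def2-TZVP//B3LYP-D3(BJ)/def2-SVP, in electronic energy in the gas phase, moves the barrier, counted from the minimum at the reactant end of the path, by 0.6 kcal/mol, which counts as about the same.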